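`CO[C:1](=[O:9])[CH-:2][N+:6]#[C:5]C(F)(F)F>>CO[c:1]1[o:9][c:5](C(F)(F)F)[n:6][cH:2]1`

`CO[C:1](=[O:9])[CH-:2][N+:6]#[C:5]c1ccc(F)cc1>>CO[c:1]1[o:9][c:5](-c2ccc(F)cc2)[n:6][cH:2]1`

Each of the two reactions drawn here, read from left to right, is a ring closure of a C-acyl nitrile ylide to an oxazole.

Same in both, the trifluoromethyl member and the 4-fluorophenyl member alike: a methyl ester carbon C1, with its carbonyl oxygen O9 and a methoxy group, is attached to C2, which carries one hydrogen and the formal negative charge. C2 is bonded to N6, the seat of the formal positive charge, and N6 is joined by a triple bond to C5. One new bond is drawn, C5-O9, and it closes a five-membered ring of C1, O9, C5, N6 and C2. No bond breaks as drawn. The rest is a change of drawn bond orders: C1-O9 drops to a single bond, C2-C1 rises to a double bond, and C5-N6 goes from triple to double. The formal charges are gone in the product. The one group that differs sits directly on C5, an atom that takes the new bond: a trifluoromethyl group in the trifluoromethyl member, and in the 4-fluorophenyl member a phenyl ring with fluorine para to the attachment point. Products: two oxazoles, each with methoxy on C1, hydrogen on C2 and the varied group on C5.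

One set of geometries, from the gas phase, serves both media; every barrier below is an electronic energy at B3LYP-D3(BJ)/def2-SVP; which barrier is the lower is said only for gaps over 1.0 kcal/mol; the two barriers have the same kind of zero: the reactant at its lowest located minimum.

In the gas phase, the trifluoromethyl member has a barrier of 8.4 kcal/mol and the 4-fluorophenyl member one of 7.1 kcal/mol: the 4-fluorophenyl member has the lower barrier, by 1.3 kcal/mol.

In a conductor-like polarizable continuum model of acetonitrile one finds a barrier of 9.4 kcal/mol for the trifluoromethyl member and of 9.3 kcal/mol for the 4-fluorophenyl member, a gap of 0.1 kcal/mol: too close to call.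

The barriers move by +1.0 kcal/mol for the trifluoromethyl member and by +2.2 kcal/mol for the 4-fluorophenyl member between the gas phase and the conductor-like model of acetonitrile; the 4-fluorophenyl member's barrier less the trifluoromethyl member's makes a gap of -1.3 kcal/mol before the change and of -0.1 kcal/mol after, a move of 1.2 kcal/mol.

Taking the counted pairs of the class together, 39 pairs of 40 reactions, the same change of medium moves a barrier by 1.4 kcal/mol in the median and a pair's gap by 0.5 kcal/mol, sizes without sign; eight of ten gaps move by 1.1 kcal/mol or less; where the gap is called in the gas phase, in 22 pairs, the order holds in the conductor-like model of acetonitrile in 14, turns in none and is too close to call in 8; the count takes in this pair too.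

As for a further pair of this class, the gap in the conductor-like model of acetonitrile is estimated as the gap in the gas phase, plus or minus 1.1 kcal/mol in eight cases of ten; against a gap's 0.5 kcal/mol, a barrier's own median move is 1.4 kcal/mol: twice as much or more; what is counted is what the change of medium does to a pair's gap, not the error of the continuum model.

Here the gap moves by 1.2 kcal/mol, which is beyond the allowance of 1.1 kcal/mol; the 4-fluorophenyl member has the lower barrier in the gas phase; in the conductor-like model of acetonitrile the two are too close to call.

How often such an estimate holds was counted on some computed cases of the class; for further cases it may hold less often.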